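`CC[C:3]#[C:2]CC.C[BH:5]C`

An ethyl group sits on each of the two alkyne carbons, C2 and C3, in `CC[C:3]#[C:2]CC`, and two methyl groups sit on the boron B5 in `C[BH:5]C`, next to its one hydrogen, H5. The step as drawn is `CC[C:3]#[C:2]CC.C[BH:5]C>>CC/[C:3](=[CH:2]\CC)[B:5](C)C`. As drawn, from left to right, this step is a hydroboration of an alkyne by a free monomeric borane, boron and hydrogen adding to one side over four centres. The left side holds the symmetrical alkyne and the borane as two separate molecules; the right side holds one molecule, `CC/[CH:2]=[C:3](\CC)[B:5](C)C`, an alkene with a dimethylboryl group on one end of its double bond. Two bonds are new on that side, C3-B5 and C2-H5, and one is gone, B5-H5. C3-C2, a triple bond in the alkyne, is a double bond in the product. Across that double bond the two ethyl groups stand cis to each other. The alkyne reads the same from either end, and boron drawn on C2 with hydrogen on C3 gives the same product. Throughout this class two molecules become one; energies, geometries and harmonic frequencies alike come from B3LYP-D3(BJ)/def2-SVP, gas phase; the two reaction energies told here are taken between the separate, relaxed molecules of the two sides, as the product side's energy less the reactant side's. The electronic reaction energy of this step, -47.9 kcal/mol, becomes -43.2 kcal/mol with zero-point energy: the correction amounts to +4.7 kcal/mol. Every vibration keeps some energy even at absolute zero, its zero-point energy; where two molecules join, part of their translation and rotation turns into new vibrations, which add to the product side's zero-point energy. Taking every class together, over 22,029 computed steps in which two molecules become one, none larger than 28 non-hydrogen atoms, around a median of +4.5 kcal/mol, four in five of the corrections lie from +3.4 kcal/mol to +5.6 kcal/mol; for a step whose class is not counted, that gives: electronic reaction energy plus 4.5 kcal/mol, margin 1.1 kcal/mol. That count is mostly of cycloadditions, though, and a whole class of any kind can lie outside its margin. For the 104 steps counted in this class alone the correction has a median of +4.4 kcal/mol and spans +3.8 kcal/mol to +4.6 kcal/mol in four cases of five; this step's own correction lies over that range. With the class known, add 4.4 kcal/mol to a further step's electronic reaction energy to get the one with zero-point energy, with a margin of 0.6 kcal/mol, that range's farthest reach from its median; the margins told here describe the correction's spread, not the reaction energy's accuracy. On this step the coarser rule gives -43.4 kcal/mol against -43.2 kcal/mol computed: 0.2 kcal/mol apart, inside the coarser rule's margin of 1.1 kcal/mol. Worked with the class's median, -47.9 kcal/mol plus 4.4 kcal/mol comes to -43.5 kcal/mol, 0.3 kcal/mol from the computed -43.2 kcal/mol, inside the class's margin of 0.6 kcal/mol; the nearer estimate is the coarser one; a step beyond the end of the class's range that lies nearer the median can still lie inside the class's margin, which is that range's longer side.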